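Which bonds have to be made and broken in `C[S@:9](=O)[O:6][CH2:8][C:7]#[C:3]C1CC1>>C[S@:9](=O)(=[O:6])[C:3](C1CC1)=[C:7]=[CH2:8]`?

The step drawn here, read from left to right, is a [2,3] rearrangement of a propargyl sulfinate to an allenyl sulfone.

The bond to make is C3-S9, and the bond to break is C8-O6. On the left, the oxygen O6 links S9 to the methylene carbon C8. S9 carries a methyl group and a second oxygen, doubly bonded to it. C8 is joined to C7, which is one end of the alkyne. C3 is the other end of the alkyne and bears the cyclopropyl group. On the right, S9 is the sulfur of a sulfone: it carries the methyl group, two doubly bonded oxygens and C3. O6-S9 rises to a double bond. C7-C8 rises to a double bond as well. C3-C7 is drawn as a triple bond on the left and as a double bond on the right. C7 is the central carbon of the allene, C8 is its methylene end, and C3, its other end, bears S9 and the cyclopropyl group. At the saddle point, the reacting atoms S9, O6, C8, C7 and C3 form a ring of five atoms.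

Nothing was optimised in a solvent model: the gas-phase geometries are kept, and the energy in such a model is computed on them as they are; a barrier is counted from the reactant at its lowest located minimum; barriers are told in electronic energy, at B3LYP-D3(BJ)/def2-SVP. This step's barrier is 34.3 kcal/mol in the gas phase and 32.3 kcal/mol in a conductor-like polarizable continuum model of acetonitrile, a shift of -2.0 kcal/mol with the change of medium. Across the 79 steps counted in this class, the barrier shifts by a median of -1.9 kcal/mol, in eight of ten steps by -3.1 kcal/mol to -1.3 kcal/mol; this step is one of the counted; it lies within that span. With a further step of the class in view, take 1.9 kcal/mol off the value in the gas phase, and the result estimates that step's barrier in the conductor-like model of acetonitrile; that estimate has a margin of 1.2 kcal/mol (so far does the span reach from its median); that margin is on the change of medium alone; with 1.2 kcal/mol of margin on 1.9 kcal/mol, eight cases of ten share the sign of the shift, while its size runs from -3.1 kcal/mol to -1.3 kcal/mol. Carried out on this step, the rule gives 34.3 kcal/mol less 1.9 kcal/mol, that is 32.4 kcal/mol; computed in the conductor-like model of acetonitrile, the barrier is 32.3 kcal/mol, and that leaves 0.1 kcal/mol, inside the margin; without the 1.9 kcal/mol of the rule the gap is 2.0 kcal/mol.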